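Study note on one step, so I stop mixing up barrier numbers: `N#C[C:4]#[N+:6][O-:3].c1coc([CH:9]=[S:7])n1>>N#C[C:4]1=[N:6][O:3][C@H:9](c2ncco2)[S:7]1`.

Two bonds have to be made, C4-S7 and O3-C9. Nothing is drawn as breaking outright: no atom leaves, and every atom of both molecules ends up in the product. C4-N6 goes from triple as drawn to double. S7-C9 drops to a single bond. The formal plus on N6 and the formal minus on O3 are gone in the drawn product. C4 keeps its cyano group. C9 keeps its hydrogen and its ring of nitrogen, oxygen and carbon atoms, and it ends up bonded to both O3 and S7, as a stereocentre. The new ring runs C4, N6, O3, C9, S7: five atoms.

The step drawn here, read from left to right, is a 1,3-dipolar cycloaddition of a nitrile oxide to a thiocarbonyl group.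

What is open? How high does the saddle point stand above the two starting molecules? How much does that height move when the level of theory changes, with the structures left alone? And how much does it move when a continuum medium comes in?

One convention first. What follows is electronic energy at ωB97M-V/def2-TZVP on geometries from B3LYP-D3(BJ)/def2-SVP in the gas phase, with each barrier counted from the separated molecules, wherever nothing else is named.

On that footing, the step has a barrier of 6.4 kcal/mol above the separated molecules, in electronic energy at ωB97M-V/def2-TZVP//B3LYP-D3(BJ)/def2-SVP in the gas phase.

That is one number for one saddle point. Now keep the geometries and swap only the level used for the energy. Side by side, one set of structures, the saddle point and the minima on both sides as optimised at B3LYP-D3(BJ)/def2-SVP, gives a barrier in electronic energy above the separated molecules in the gas phase of 3.1 kcal/mol at B3LYP-D3(BJ)/def2-SVP, 7.6 kcal/mol at M06-2X/6-311+G(d,p), 7.2 kcal/mol at M06-2X/6-31G(d), 4.5 kcal/mol at PBE0-D3(BJ)/def2-TZVP and 6.4 kcal/mol at ωB97M-V/def2-TZVP. I am writing down what each gives and leaving it at that.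

Next, each against the level that made the geometries, one at a time. One comparison: going from B3LYP-D3(BJ)/def2-SVP to M06-2X/6-311+G(d,p)//B3LYP-D3(BJ)/def2-SVP, in electronic energy in the gas phase, raises the barrier, counted from the separated molecules, by 4.5 kcal/mol. A second comparison: going from B3LYP-D3(BJ)/def2-SVP to M06-2X/6-31G(d)//B3LYP-D3(BJ)/def2-SVP, in electronic energy in the gas phase, raises the barrier, counted from the separated molecules, by 4.1 kcal/mol. The third: going from B3LYP-D3(BJ)/def2-SVP to PBE0-D3(BJ)/def2-TZVP//B3LYP-D3(BJ)/def2-SVP, in electronic energy in the gas phase, raises the barrier, counted from the separated molecules, by 1.4 kcal/mol.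

Solvent comes last, through two continuum models for each of two solvents. For the first solvent, the barrier, counted from the separated molecules, rises by 1.7 kcal/mol on the way from the gas phase into a conductor-like polarizable continuum model of acetonitrile, at B3LYP-D3(BJ)/def2-SVP, in electronic energy. With the other model of that solvent, the barrier, counted from the separated molecules, rises by 1.7 kcal/mol on the way from the gas phase into the SMD (solvation model based on density) continuum model of acetonitrile, at B3LYP-D3(BJ)/def2-SVP, in electronic energy. Turning to the second solvent, the barrier, counted from the separated molecules, moves by 0.9 kcal/mol on the way from the gas phase into a conductor-like polarizable continuum model of toluene, at B3LYP-D3(BJ)/def2-SVP, in electronic energy: the two values count as about the same. With the other model there, the barrier, counted from the separated molecules, rises by 1.6 kcal/mol on the way from the gas phase into the SMD (solvation model based on density) continuum model of toluene, at B3LYP-D3(BJ)/def2-SVP, in electronic energy.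

Then the end of the path, with the new ring closed. The step has a reaction energy of -24.6 kcal/mol between the minima at the two ends of the path, in electronic energy at B3LYP-D3(BJ)/def2-SVP in the gas phase. The calculation finds a reaction energy of -39.4 kcal/mol between the minima at the two ends of the path, in electronic energy at ωB97M-V/def2-TZVP//B3LYP-D3(BJ)/def2-SVP in the gas phase.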